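The molecule is drawn as `C[O:4][c:1]1cc2oc(=O)ccc2[cH:6][c:2]1-[c:8]1[c:3]2c(c(O)c[c:5]1[OH:7])c(=O)cc(-c1ccc(O)cc1)[o:10]2`. At one end of the drawing a phenol ring hangs from a pyranone ring, on the carbon beside the ring oxygen O10. That six-membered ring carries a carbonyl group opposite O10 and is fused to a benzene ring, which holds C3, bonded to O10, and C5, bonded to O7. C8 lies between C3 and C5, and the bond C2-C8 leads from this flavone half into the benzene ring of a coumarin, whose lactone ring is fused on the far side. No bond forms or breaks: this is a rotation about the bond that joins two aromatic rings, by way of the flat form. Around C2-C8, C1 bears a methoxy group, C6 bears a hydrogen, C5 bears a hydroxy group and C3 belongs to a fused ring. In the flat form C1 lines up with C3, and C6 with C5. Geometries and energies were computed with OrbMol v2 (a neural network potential).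

The forecaster began from the minimum, picturing the two rings well turned from each other but short of a right angle, since the hydroxyl on C5 could lean toward the methoxy oxygen or the coumarin face. In the passage itself two contacts were foreseen at once, O4 against O10 across the bay and H6 against O7. The first was judged the severe one, because two oxygen atoms meet head-on, and O10, locked in its ring, cannot turn away. The methoxy group could swing its methyl outward, and the hydroxyl could point its hydrogen away from H6, which softened the second contact without removing it. Relief was expected from splayed exocyclic angles, a stretched central bond and some ring buckling. Oxygen substituents being small beside carbon groups, the forecaster settled on a moderate barrier rather than a locked axis, pushed up a little by the electrostatic repulsion between the oxygens.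

Gas-phase electronic energy is meant, counted from the starting form, unless said otherwise. The passage meets a barrier of 26.9 kcal/mol in electronic energy. One starting conformer lies behind the barrier. For the barrier in electronic energy the forecast was 18.0 kcal/mol, 8.9 kcal/mol too low. Thermal terms give 27.9 kcal/mol as the free energy of activation at 298 K (Grimme's treatment of low modes). End minus start is 0.0 kcal/mol in electronic energy, too little to call one the lower. The free energy of the step at 298 K comes to 0.1 kcal/mol. The potential mimics ωB97M-V/def2-TZVPD. At the transition state the angle between the two ring planes comes to 10°; it is about 60° before the turn and about 65° after the turn. The forecast of 68° for the twist at the start was about 8° too wide. The dihedral angle C1-C2-C8-C5 is 175° at the saddle. Where C1 passes C3, O4···O10 closes to 2.41 Å at the saddle point. Where C6 passes C5, the nearest approach is H6···O7 at 1.94 Å. C2-C8 goes from 1.48 Å through 1.52 Å at the saddle point to 1.48 Å. The angle C2-C8-C5 goes from 123° through 121° at the transition state to 123°. The passage with C1 facing C5 was not computed.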